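How far has each new bond come at the top of the climb between these two molecules? The reaction as drawn is `CS(=O)(=O)[N:5]=[N+:3]=[N-:9].C1COC([C:1]#[CH:6])O1>>CS(=O)(=O)[n:5]1[n:3][n:9][cH:6][c:1]1C1OCCO1`.

As drawn, from left to right, this step is a 1,3-dipolar cycloaddition of an azide to an alkyne.

Partner A is `CS(=O)(=O)[N:5]=[N+:3]=[N-:9]`, which bears N3, N5 and N9, and partner B is `[CH:6]#[C:1]C1OCCO1`, which bears C1 and C6. Start with what the drawing alone settles. In partner A, N5 carries the methanesulfonyl group and stands at one end of a chain of three nitrogens, with N3 in the middle and N9 at the other end. In partner B, C1 carries a five-membered ring with two oxygens, attached through the carbon between those oxygens, while C6 carries only a hydrogen. The bonds that must form are N5-C1 and N9-C6. The product holds a new five-membered ring with three nitrogens in a row and two carbons.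

That leaves several things a drawing cannot tell us. Does anything stand between the two ends of the path? Where do the two new bonds stand at the saddle point? Does charge pass from one partner to the other? And what does the whole step cost?

Take the path itself. In the calculation, the path runs in one stage. The optimised saddle point has a single imaginary frequency of 395i cm-1 and lengths of 2.19 Å for N5-C1 and 2.15 Å for N9-C6 at the transition state. A length needs a yardstick, and the finished ring supplies one, with N5-C1 at 1.37 Å at the product end of the path and N9-C6 at 1.37 Å.

Bond orders give a second yardstick, and its terms come first: the charges are IAO charges and the bond orders are of Wiberg's kind, in the IAO basis, at B3LYP-D3(BJ)/def2-SVP. The saddle point carries an N5-C1 bond order of 0.25 at the transition state and an N9-C6 bond order of 0.32. Set against the whole change, N5-C1 has made 20% of its change in bond order, and N9-C6 has made 24% of its change in bond order.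

Has one bond really come further than the other? At the transition state, N9-C6 and N5-C1 are about equally far along. Where, then, does the saddle point lie between the two ends? Here, this is an early transition state.

Which partner gives electrons? At this point, partner A has taken up 0.06 e of charge at the transition state, and partner B has given up 0.06 e of charge at the transition state.

Now for the cost, and the terms of the count must be clear at the outset: the setting, unless another is named: electronic energy with zero-point energy, ωB97M-V/def2-TZVP//B3LYP-D3(BJ)/def2-SVP, the gas phase, with a barrier measured from the complex of the two partners. How high is the barrier, and how much hangs on the choice of method? One set of structures, the saddle point and the minima on both sides as optimised at B3LYP-D3(BJ)/def2-SVP, gives a barrier in electronic energy with zero-point energy above the complex of the two partners in the gas phase of 19.0 kcal/mol at B3LYP-D3(BJ)/def2-SVP, 21.1 kcal/mol at B3LYP-D3(BJ)/def2-TZVP, 21.1 kcal/mol at M06-2X/6-31G(d), 24.6 kcal/mol at ωB97X-D/def2-TZVP and 22.7 kcal/mol at ωB97M-V/def2-TZVP.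

Does a surrounding polar medium alter the picture? For one such case, the barrier, counted from the complex of the two partners, moves by 0.4 kcal/mol on the way from the gas phase into the SMD (solvation model based on density) continuum model of acetonitrile, at B3LYP-D3(BJ)/def2-SVP, in electronic energy: the two values count as about the same.

One question remains: where does the step end? The two minima are separated by a reaction energy of -58.7 kcal/mol in electronic energy with zero-point energy between the minima at the two ends of the path at ωB97M-V/def2-TZVP//B3LYP-D3(BJ)/def2-SVP in the gas phase.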